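The first partner, `C=[CH:2][CH:1]=O`, is a small aldehyde: C1 is the carbonyl carbon, bearing the oxygen and one hydrogen, and C2 next to it is one end of a vinyl group. The second partner, `C/[CH:7]=[CH:4]\N`, holds a carbon-carbon double bond between C7 and C4; C7 carries a methyl group and C4 carries the amino group.

In the product `C=[CH:2][CH:4](N)[CH:7](C)[CH:1]=O` the aldehyde carbon sits on C7 and the vinyl group sits on C4. Two bonds form, C7-C1 and C4-C2, and one bond breaks, C1-C2. C4-C7 drops to a single bond. In effect the formyl group and the vinyl group of the first partner are parted and end up on neighbouring carbons of the second. The reacting atoms C1, C2, C4 and C7 form a ring of four atoms at the transition state.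

Three things are open. Do the bonds change in one sweep or one by one? Where on the path does the transition state lie? How high is the climb?

Two conventions are needed for what comes next. On the bonds, bond orders are Wiberg bond orders in the IAO basis and charges are IAO charges. On the energies, unless something else is named, an energy here is an electronic energy at B3LYP-D3(BJ)/def2-SVP in the gas phase, and a barrier is counted from the complex of the two partners.

What is there to see near the reactant end, where the aldehyde carbon faces the methyl-bearing carbon and the vinyl carbon faces the amino-bearing one? In the calculation, 27% into the stretch of the path in which the bonds change, the electronic energy at B3LYP-D3(BJ)/def2-SVP in the gas phase stands at 30.2 kcal/mol above the complex of the two partners; C4-C2 is 2.47 Å long (bond order 0.03), C7-C1 is 1.93 Å long (0.38), C1-C2 is 1.52 Å long (0.97).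

Which of the two new bonds sets the pace? As for their sequence, along the path C4-C2 lags behind C7-C1. And how does the new bond at the aldehyde carbon stand against the bond that holds that carbon to the vinyl group? Here along the path C7-C1 changes before C1-C2. The path itself has a simple shape: the path runs in one stage.

The next question is where the top of the path falls. By the computed profile, the transition state lies at 57% of the stretch of the path in which the bonds change.

Beyond the top, the things to look at are the link from the vinyl carbon to the amino-bearing carbon and the old link between the vinyl carbon and the aldehyde carbon. On the product side, 76% into the stretch of the path in which the bonds change, the electronic energy at B3LYP-D3(BJ)/def2-SVP in the gas phase stands at 39.3 kcal/mol above the complex of the two partners; C4-C2 is 1.93 Å long (bond order 0.67), C7-C1 is 1.53 Å long (0.93), C1-C2 is 2.00 Å long (0.28).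

There remains the height of the climb. The path's own top corresponds to a 52.6 kcal/mol barrier in electronic energy above the complex of the two partners at B3LYP-D3(BJ)/def2-SVP in the gas phase. A second energy on the same geometries yields a 54.5 kcal/mol barrier in electronic energy above the complex of the two partners at ωB97M-V/def2-TZVP//B3LYP-D3(BJ)/def2-SVP in the gas phase.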